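`C[C@@:4]1([CH:1]=O)[CH:2]=[CH:9][CH:7]=[C:8]1C1CCCC1>>C[C:4]1=[C:8](C2CCCC2)[CH:7]=[CH:9][C@H:2]1[CH:1]=O`

`C[C@:4]1([CH:1]=O)[CH:2]=[CH:9][CH:7]=[C:8]1c1ccc(Cl)cc1>>C[C:4]1=[C:8](c2ccc(Cl)cc2)[CH:7]=[CH:9][C@@H:2]1[CH:1]=O`

The two reactions shown share their class: either one, taken from left to right as drawn, is a [1,5]-sigmatropic shift of an acyl group around a cyclopentadiene ring.

Same in both: a five-membered carbon ring made of C2, C9, C7, C8 and C4, a methyl group on C4, and a formyl group whose carbon is C1. Left-hand side of each reaction: C1 and the methyl group both stand on C4, so C4 is the ring's one saturated carbon and its stereocentre, and C2 carries a single hydrogen. Right-hand side: an isomer of the left-hand molecule with C1 on C2, so C2 is now the saturated ring carbon and the stereocentre, still with its hydrogen.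

Bonds, identical for both members: C1-C2 forms and C1-C4 breaks. In the ring, C4-C8 rises to a double bond and C9-C7 rises to a double bond; C2-C9 drops to a single bond and C7-C8 drops to a single bond.

The one group changed is the substituent on C8. In the cyclopentyl member it is a saturated five-membered ring; in the 4-chlorophenyl member it is a benzene ring with chlorine on the carbon opposite the point of attachment. Each is bonded through one of its ring carbons. On both sides of each reaction the group stands directly on C8, an atom whose ring bonds change. C8 is bonded to C4, one end of the broken C1-C4 bond. C2, the ring end of the new C1-C2 bond, lies two bonds from C8 by way of C4.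

Reaction energies are ranked with their signs, the more negative being the lower, and not ranked at 1.0 kcal/mol or less apart; both reaction energies are defined alike: the difference between the reactant and the product, each at its lowest located minimum, with the left-hand side subtracted; structures are not part of the comparison: reactants and products are those optimised at B3LYP-D3(BJ)/def2-SVP for both levels; the four reaction energies are electronic energies, computed for the gas phase.

Taken at B3LYP-D3(BJ)/def2-SVP, the reaction energy is 0.1 kcal/mol in the cyclopentyl member's case and 1.2 kcal/mol in the 4-chlorophenyl member's; the difference comes to 1.1 kcal/mol, and the lower value belongs to the cyclopentyl member.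

The reaction energies at B3LYP-D3(BJ)/def2-TZVP are -1.1 kcal/mol (the cyclopentyl member) and 0.3 kcal/mol (the 4-chlorophenyl member): the cyclopentyl member is lower in reaction energy by 1.4 kcal/mol.

On paper, the 4-chlorophenyl member's reaction forwards and the cyclopentyl member's backwards add up to an exchange, whose energy is the 4-chlorophenyl member's reaction energy less the cyclopentyl member's.

The cyclopentyl member's reaction energy shifts by -1.2 kcal/mol between B3LYP-D3(BJ)/def2-SVP and B3LYP-D3(BJ)/def2-TZVP; the 4-chlorophenyl member's shifts by -0.9 kcal/mol; the difference reads +1.1 kcal/mol at B3LYP-D3(BJ)/def2-SVP and +1.4 kcal/mol at B3LYP-D3(BJ)/def2-TZVP and so changes by 0.3 kcal/mol.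

For 155 pairs from 129 reactions of the class, the median shift of a reaction energy is 0.5 kcal/mol in size, the median change of a difference 0.2 kcal/mol; eight in ten differences change by 0.5 kcal/mol or less; 78 pairs can be ranked at B3LYP-D3(BJ)/def2-SVP, and at B3LYP-D3(BJ)/def2-TZVP the ranking is unchanged in 73, reversed in none and lost, as too close, in 5; this pair is part of that count.

Looking ahead to the next pair of this class, take the difference at B3LYP-D3(BJ)/def2-TZVP to be its value at B3LYP-D3(BJ)/def2-SVP: within 0.5 kcal/mol of that value eight times out of ten; of the 78 ranked pairs the ranking survives in 73; one reaction energy alone shifts by 0.5 kcal/mol in the median, at least double the 0.2 kcal/mol of a difference; whether either level is right in itself, these counts do not say.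

Carried over unchanged, this pair's difference would be off by 0.3 kcal/mol, within the 0.5 kcal/mol allowed; at B3LYP-D3(BJ)/def2-SVP as at B3LYP-D3(BJ)/def2-TZVP, the lower reaction energy belongs to the cyclopentyl member.

How often such an estimate holds was counted on some computed cases of the class; for further cases it may hold less often.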